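`C[BH-:7](C)[N+:3](c1ccoc1)=[C:8](C)C>>C[B:7](C)[N:3](c1ccoc1)[CH:8](C)C`

`C[BH-:7](C)[N+:3](C(F)F)=[C:8](C)C>>C[B:7](C)[N:3](C(F)F)[CH:8](C)C`

The two reactions drawn here belong to one class: read from left to right, each is a hydride shift from boron to carbon in the Lewis adduct of a borane and an imine.

What stays the same in the 3-furyl member and the difluoromethyl member is the reacting core. In each reactant a boron atom, B7, carries two methyl groups and the hydrogen H7, and it is bonded to N3. N3 is joined by a double bond to C8, which bears two methyl groups. The formal charges are drawn on this core: negative on B7, positive on N3. In both reactions the H7-C8 bond forms and the B7-H7 bond breaks, and the C8-N3 bond drops to a single bond. B7 and N3 are bonded on both sides of the arrow. The one group that is changed stands on N3, an end of the C8-N3 bond. N3 is directly bonded to B7 and to C8, so the group sits next to both atoms that exchange H7. In the 3-furyl member this group is a five-membered ring of four carbons and one oxygen, attached through the ring carbon at position three. In the difluoromethyl member it is a single carbon bearing two fluorine atoms and one hydrogen. Each product is neutral: B7 has three neighbours, its two methyl groups and N3, and C8 carries the former H7 and two methyl groups.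

At 1.0 kcal/mol or less a gap counts as too close to call; one set of geometries, from B3LYP-D3(BJ)/def2-SVP, serves both levels; the kind of energy and the medium stay the same throughout: electronic energy, in the gas phase; a barrier means, for both members, the height above the reactant at its lowest located minimum.

At M06-2X/def2-TZVP the barrier is 25.1 kcal/mol for the 3-furyl member and 22.4 kcal/mol for the difluoromethyl member; the difluoromethyl member's is the lower by 2.7 kcal/mol.

At ωB97M-V/def2-TZVP the calculation gives 25.4 kcal/mol for the 3-furyl member and 21.4 kcal/mol for the difluoromethyl member; the gap is 4.0 kcal/mol, and the lower barrier is the difluoromethyl member's.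

The 3-furyl member's barrier moves by +0.3 kcal/mol from M06-2X/def2-TZVP to ωB97M-V/def2-TZVP, the difluoromethyl member's by -1.0 kcal/mol; taken as the difluoromethyl member's barrier less the 3-furyl member's, the gap is -2.7 kcal/mol at M06-2X/def2-TZVP and -4.0 kcal/mol at ωB97M-V/def2-TZVP, a move of 1.3 kcal/mol.

Across 115 counted pairs of 80 reactions in this class, barriers move by 0.5 kcal/mol in the median, gaps by 0.4 kcal/mol, each taken without its sign; in eight of ten pairs the gap moves by 0.8 kcal/mol at most; among the 73 pairs with a called gap at M06-2X/def2-TZVP the order is the same at ωB97M-V/def2-TZVP for 70, the other way round for none and too close to call for 3; the count takes in this pair too.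

As for a further pair of this class, what the gap is at M06-2X/def2-TZVP serves as the estimate at ωB97M-V/def2-TZVP, and eight of ten stay within 0.8 kcal/mol of that; the barriers themselves move somewhat further: 0.5 kcal/mol in the median against 0.4 kcal/mol, less than twice as far; none of these numbers says how accurate either level is.

With 1.3 kcal/mol, the move of this pair's gap lies beyond the allowance of 0.8 kcal/mol; and the order stands: the lower barrier is the difluoromethyl member's at M06-2X/def2-TZVP and at ωB97M-V/def2-TZVP.

How often such an estimate holds was counted on some computed cases of the class; for further cases it may hold less often.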